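`C[C:2](=[CH2:8])[CH-:6][N+:7]#[C:1]c1cccc(Cl)c1`

Which bonds have to be made and broken at C1, C2, C6, N7 and C8 to carry `C[C:2](=[CH2:8])[CH-:6][N+:7]#[C:1]c1cccc(Cl)c1>>C[C:2]1=[CH:6][N:7]=[C:1](c2cccc(Cl)c2)[CH2:8]1` from left to right? The step drawn here, read from left to right, is a 1,5-electrocyclisation of a C-vinyl nitrile ylide. One bond forms, C1-C8, and no link between two atoms is lost. The molecule on the left is an open chain that carries a pair of formal charges: C6 has one hydrogen and the negative charge, and N7 has the positive charge. C6 stands between N7 and C2. C2 bears a methyl group and is double-bonded to C8, a methylene end. N7 is triple-bonded to C1, and C1 bears a phenyl ring with a chlorine in the meta position. C1 and C8 are the two ends of this chain. The molecule on the right is neutral, with neither formal charge remaining: a five-membered ring of four carbons and one nitrogen, made up of C1, C8, C2, C6 and N7. C2-C8 drops to a single bond. C6-C2 rises to a double bond. C1-N7, triple on the left, is a double bond on the right. C8, with its two hydrogens, is the one ring atom that has no double bond. The energies are electronic, in the gas phase; by reaction energy is meant the difference between the reactant and the product, each at its lowest located minimum; the geometries come from B3LYP-D3(BJ)/def2-SVP and stay the same at both levels. For this step the calculation gives a reaction energy of -47.0 kcal/mol at M06-2X/def2-TZVP and of -50.4 kcal/mol at ωB97M-V/def2-TZVP: the reaction energy shifts by -3.4 kcal/mol. Among the 99 steps counted for this class, the median shift is -3.9 kcal/mol and eight of ten fall between -4.2 kcal/mol and -3.2 kcal/mol; among those counted, this step lies inside that span. On a further step of the class, take 3.9 kcal/mol off the value at M06-2X/def2-TZVP, and the result estimates its reaction energy at ωB97M-V/def2-TZVP, allowing 0.7 kcal/mol, as far as that span reaches from the median; such a margin covers the move from one level to the other and says nothing of the error left at the second. Worked on this step, -47.0 kcal/mol less 3.9 kcal/mol makes -50.9 kcal/mol, against -50.4 kcal/mol at ωB97M-V/def2-TZVP; the difference, 0.5 kcal/mol, is inside the margin.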